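`N#CC/[CH:1]=[S+:5]/[O-:9].CC(=O)[C:4]#[CH:2]`

Start with what sits on the atoms that matter. C1 carries a cyanomethyl group and one hydrogen, and it is double-bonded to S5. S5 in turn carries O9, and the drawing gives S5 a formal plus charge and O9 a formal minus charge. In the other molecule, a terminal alkyne, C2 carries a hydrogen and C4 carries an acetyl group, so the carbonyl carbon of that group stands right next to C4. Here is the reaction as drawn: `N#CC/[CH:1]=[S+:5]/[O-:9].CC(=O)[C:4]#[CH:2]>>CC(=O)[C:4]1=[CH:2][C@@H:1](CC#N)[S:5][O:9]1`.

What must happen? Look at the ends. The chain C1, S5, O9 has two ends, C1 and O9, and the alkyne has two ends, C2 and C4. Which end meets which? You can read it off the product: C1-C2 forms and O9-C4 forms. So C2, with its hydrogen, ends up bonded to the carbon that bears the cyanomethyl group, and C4, with its acetyl group, ends up bonded to oxygen. Two bonds form and none breaks. C1-S5 drops to a single bond, and C2-C4 drops to a double bond. What do you get? A five-membered ring, running O9, C4, C2, C1, S5 and back to O9, with a double bond between C4 and C2 and the sulfur still bonded to the oxygen. The product as drawn carries no formal charges, and C1 is now a stereocentre with its hydrogen and its cyanomethyl group. At the saddle point of this step the reacting atoms form a ring of five atoms. How high is that saddle point?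

Each number in a solvent rests on single points at the gas-phase geometries, in electronic energy at B3LYP-D3(BJ)/def2-SVP, and is set against the gas phase; the barrier is counted from the complex of the two partners; up to 0.5 kcal/mol counts as about the same. The calculation finds a barrier of 14.8 kcal/mol in the gas phase. With the conductor-like model, acetonitrile leaves the barrier unchanged to the tenth of a kcal/mol; toluene raises it by 0.1 kcal/mol: both count as about the same as in the gas phase. With SMD, acetonitrile lowers the barrier by 0.5 kcal/mol; toluene lowers it by 0.3 kcal/mol: both count as about the same as in the gas phase. For each solvent the two continuum models, the conductor-like one and SMD, give barriers within 0.5 kcal/mol of each other. By charge is meant the IAO charge. The labelled atoms are C1, S5 and O9 of the one molecule and the alkyne carbons C2 and C4 of the other; at them C1-C2 and O9-C4 form, C1-S5 drops to a single bond and C2-C4 drops to a double bond. Signs aside, the labelled atoms bear 0.42 e less charge at the transition state than at the reactant end of the path. Of every 100 steps computed alike whose labelled atoms bear over 0.10 e less charge, signs aside, at the transition state, acetonitrile in the conductor-like model lowers the barrier in 31, leaves it about the same in 36 and raises it in 33: this step is one of the 36 with about the same barrier; in SMD acetonitrile leaves this step's barrier about the same. On the same geometries the more reliable ωB97M-V/def2-TZVP gives this step a gas-phase barrier of 23.0 kcal/mol.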